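`C[C:5]1=[C:6](F)[CH2:2][C:1](=[O:8])[CH2:4]1`

Take a look at the ring before anything else. C1 is a ketone carbon, with O8 attached by a double bond. A methylene group sits on either side of C1: C2 on one side, C4 on the other. C2 is joined to C6, and C6 carries a fluorine. C4 is joined to C5, and C5 carries a methyl group. C5 and C6 share the double bond of the ring. Count the atoms of the drawn ring and you reach five.

Here is the step as drawn: `C[C:5]1=[C:6](F)[CH2:2][C:1](=[O:8])[CH2:4]1>>C[C:5]([C:6](F)=[CH2:2])=[CH2:4].[C-:1]#[O+:8]`.

The step drawn here, read from left to right, is a cheletropic loss of carbon monoxide from a cyclic ketone to a diene.

Which bonds have to change? Read them off the two sides. C2-C1 breaks and C4-C1 breaks, so C1 leaves the ring with O8 attached. C2-C6 rises to a double bond, C5-C4 rises to a double bond, and C6-C5 drops to a single bond. C1-O8 is drawn as a double bond on the left and as a triple bond on the right.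

What would you expect from these structures alone? Let us hear a forecaster who worked from the drawing. The forecaster reasoned that the electrons would move in a closed loop through the ring. The path should then run in a single stage, through one transition state. The forecaster argued that two strong carbon-carbon bonds would have to stretch at once, and that this would make up the cost of the climb. It guessed a definite figure for that barrier.

Next comes the difference between the methyl group and the fluorine. The forecaster expected partial radical or allylic character to develop on C2 and C4 and to be relayed to C6 and C5. The forecaster reasoned that the methyl group on C5 would ease the developing electron deficiency better than the fluorine on C6. It concluded that C2-C1 would stretch further at the transition state, with C4-C1 following in the same stage. The forecaster judged that such large stretching would place the transition state near the middle of the path.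

Now to the calculation, and you need two conventions for it. Unless something else is named, an energy here is an electronic energy at B3LYP-D3(BJ)/def2-SVP in the gas phase, and a barrier is counted from the minimum at the reactant end of the path. Also, by bond order is meant the Wiberg bond order in the IAO basis.

Start near the reactant end of the stretch and keep your eye on the two bonds to C1. At 1% of the stretch of the path in which the bonds change the electronic energy at B3LYP-D3(BJ)/def2-SVP in the gas phase is 19.2 kcal/mol above the minimum at the reactant end of the path, with C2-C1 at 1.61 Å (bond order 0.89), C4-C1 at 1.57 Å (0.93).

Where is the top of the climb? The transition state comes at 50% of the stretch of the path in which the bonds change. How high is it? The calculation finds a barrier of 54.4 kcal/mol in electronic energy above the minimum at the reactant end of the path at B3LYP-D3(BJ)/def2-SVP in the gas phase. Beside it stands a barrier of 56.9 kcal/mol in electronic energy above the minimum at the reactant end of the path at ωB97M-V/def2-TZVP//B3LYP-D3(BJ)/def2-SVP in the gas phase. On the height: the blind forecast of 44.0 kcal/mol for the barrier in electronic energy above the minimum at the reactant end of the path at B3LYP-D3(BJ)/def2-SVP in the gas phase lies 10.4 kcal/mol under the calculated value. And the place of the saddle point on the path? The blind forecast that the transition state would be central holds: judged by how far the bond changes have come, the transition state is central.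

What do the two bonds to C1 look like at the top? At 50% of the stretch of the path in which the bonds change the electronic energy at B3LYP-D3(BJ)/def2-SVP in the gas phase is 54.4 kcal/mol above the minimum at the reactant end of the path, with C2-C1 at 2.14 Å (bond order 0.40), C4-C1 at 2.07 Å (0.44). Now put the same question in terms of progress. At the transition state, C2-C1 and C4-C1 are about equally far along. You can also ask where along the stretch each bond reaches its midpoint. C2-C1 is half changed at 45% of the stretch of the path in which the bonds change, and C4-C1 is half changed at 48% of that stretch. Turning to the sequence of the two bonds, the blind forecast that C2-C1 would change before C4-C1 along the path stays open: the calculation does not settle it. How many stages does the path pass through? The forecast that the path would run in one stage holds: the path has a single stage.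

Now cross to the far side of the top and look at the same two bonds once more, where the stretch runs out. At 99% of the stretch of the path in which the bonds change the electronic energy at B3LYP-D3(BJ)/def2-SVP in the gas phase is 35.3 kcal/mol above the minimum at the reactant end of the path, with C2-C1 at 2.70 Å (bond order 0.05), C4-C1 at 2.64 Å (0.06).

At 99% of that stretch the path is not yet at its end: the energy there lies 7.2 kcal/mol above the minimum at the product end of the path. For the whole step the calculation gives a reaction energy in electronic energy between the minima at the two ends of the path at B3LYP-D3(BJ)/def2-SVP in the gas phase that comes to 28.1 kcal/mol.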